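`CS[c:1]1o[cH:3][cH:8][cH:5]1.c1csc([CH:9]=[O:4])c1`

Note to self on this pair. Both furans are drawn with one group on C1: `CS[c:1]1[cH:5][cH:8][cH:3]o1` has methylthio there and `CO[c:1]1[cH:5][cH:8][cH:3]o1` has methoxy. C1 and C3 are the two carbons bonded to the ring oxygen, and C8 and C5 complete the five-membered ring. The partner in both cases is the aldehyde `[O:4]=[CH:9]c1cccs1`, where C9 is the carbonyl carbon, O4 is the carbonyl oxygen, and the carbonyl group sits on the thiophene ring. C3-C9 forms and C1-O4 forms, so the aldehyde bridges the furan across its ring oxygen. C9-O4 drops to a single bond, and C8-C5 rises to a double bond. The varied group therefore sits directly on an atom that gains a bond, while C3 lies on the far side of the ring oxygen. At the transition state the reacting atoms form a ring of six atoms, endo in both members.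

From these structures the forecaster reasoned that the furan would supply electrons to the aldehyde carbonyl. It reasoned that a group on C1 should help by stabilizing positive charge building there. The forecaster expected the oxygen lone pair of methoxy to overlap well with the ring. It expected the sulfur lone pair to overlap less well, and it thought polarizability would make up part of that. The forecaster concluded that the methoxy member would have the lower barrier, and it guessed a figure for the gap.

Now the energies. Barriers are counted from the separated molecules; unless something else is named they are given in electronic energy, in the gas phase, at ωB97M-V/def2-TZVP//B3LYP-D3(BJ)/def2-SVP. The blind forecast that the methoxy member would have the lower barrier holds: the barrier in electronic energy above the separated molecules at ωB97M-V/def2-TZVP//B3LYP-D3(BJ)/def2-SVP in the gas phase for the methoxy member, 16.7 kcal/mol, is lower than that for the methylthio member, 22.7 kcal/mol. As for the size of the gap, the blind forecast of 1.5 kcal/mol for the gap by which the methoxy member would lie below the other, both barriers taken in electronic energy above the separated molecules at ωB97M-V/def2-TZVP//B3LYP-D3(BJ)/def2-SVP in the gas phase, came out 4.5 kcal/mol too small. Going from one member to the other, the barrier in electronic energy above the separated molecules at ωB97M-V/def2-TZVP//B3LYP-D3(BJ)/def2-SVP in the gas phase of the methylthio member lies 6.0 kcal/mol above that of the methoxy member.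

Next, the two transition states, one bond at a time. The bond orders are of Wiberg's kind, in the IAO basis and the charges are IAO charges, at B3LYP-D3(BJ)/def2-SVP. Start on the atom carrying the group, with C1-O4: the methylthio member has C1-O4 at 2.05 Å at the transition state of the methylthio member, and the methoxy member has C1-O4 at 2.08 Å at the transition state of the methoxy member. Then the carbon-carbon bond: C3-C9 at the transition state of the methylthio member, 1.78 Å, is shorter than that bond at the transition state of the methoxy member, 1.83 Å. Within each member the two new bonds can be set against each other. C3-C9 is further along than C1-O4 at the transition state of the methylthio member, and C3-C9 is further along than C1-O4 at the transition state of the methoxy member.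

Back on C1 for the charges: the charge on C1 at the transition state of the methylthio member, 0.18 e, is more negative than that at the transition state of the methoxy member, 0.49 e. At the other end of that bond, the methylthio member has O4 with a charge of -0.53 e at the transition state of the methylthio member, and the methoxy member has O4 with a charge of -0.55 e at the transition state of the methoxy member. For the two carbons of the other bond, the two members are about the same in the charge on C3 and the charge on C9, all at the transition state. As for the place on the path, the transition state is central in both members.

Now where the step ends: the reaction energy in electronic energy between the separate, relaxed molecules of the two sides at ωB97M-V/def2-TZVP//B3LYP-D3(BJ)/def2-SVP in the gas phase for the methoxy member, -2.4 kcal/mol, is lower than that for the methylthio member, 4.4 kcal/mol. One more look at the barriers: the barrier in electronic energy above the separated molecules at B3LYP-D3(BJ)/def2-SVP in the gas phase for the methylthio member, 21.6 kcal/mol, is higher than that for the methoxy member, 15.8 kcal/mol.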